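Bonds to make and break, by atom label, starting from the drawing: `C=[CH:2][NH:3]C.[H]/[N:4]=[CH:7]\C(=C)C>>C=C(C)[CH:7]([NH:4][CH:2]=C)[NH:3]C`. Two carbon-nitrogen bonds form, a carbon-nitrogen bond breaks and a carbon-nitrogen double bond becomes a single bond: this step and the other members of its class, steps that start from two molecules, taken from a public data set and computed anew, share this pattern of bonds. The sorting looks at the changing bonds and at which of them share an atom, at nothing beyond in the molecules; the members hold up to 10 non-hydrogen atoms.

Now the labels. One molecule is an enamine: N3 carries a hydrogen and a methyl group and is bonded to C2, the inner carbon of a vinyl group, which carries one hydrogen and a double bond to a methylene end. The other is an imine: N4 carries one hydrogen and a double bond to C7, and C7 carries one hydrogen and an isopropenyl group, whose central carbon has a methyl group and a methylene end. Four atoms do the reacting: N3 and C2 in the enamine, N4 and C7 in the imine. N3-C7 forms and N4-C2 forms. N3-C2 breaks. C7-N4 drops to a single bond. At the saddle point the reacting atoms form a ring of four atoms: N3, C7, N4, C2. New in the product are the bonds N3-C7 and N4-C2. C7 now bears N3, N4, its hydrogen and the isopropenyl group; N4 bears its hydrogen, C7 and the vinyl group through C2; N3 bears its hydrogen, its methyl group and C7.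

B3LYP-D3(BJ)/def2-SVP, gas phase, for energies, geometries and harmonic frequencies alike; in this class two molecules meet at the saddle point, and both barriers count from the separated molecules. The zero-point energy is the vibrational energy left at absolute zero; the saddle point's share less the starting point's is added to the electronic barrier. A correction of +1.0 kcal/mol leads from this step's barrier of 53.7 kcal/mol in electronic energy to 54.7 kcal/mol with zero-point energy. Four in five of 102 counted steps of the class show a correction from +0.1 kcal/mol to +1.9 kcal/mol, median +1.2 kcal/mol; this step's correction lies inside that range. The rule to carry over: electronic barrier plus 1.2 kcal/mol gives the barrier with zero-point energy, within 1.1 kcal/mol for at least four in five counted steps. 53.7 kcal/mol plus 1.2 kcal/mol makes 54.9 kcal/mol; computed: 54.7 kcal/mol; the gap, 0.2 kcal/mol, lies inside the margin.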